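Start with the reaction as drawn, and read off what sits on the reacting atoms: `C[S:9][O:4][C@@H:6](c1ccc(F)cc1)[C:8]#[CH:3]>>C[S@:9]([CH:3]=[C:8]=[CH:6]c1ccc(F)cc1)=[O:4]`. As drawn, from left to right, this step is a [2,3]-sigmatropic rearrangement of a propargylic sulfenate to an allenyl sulfoxide. What sits on sulfur? S9 carries a methyl group and is bonded to O4, and that oxygen links it to C6. What does C6 bear? It bears one hydrogen, a para-fluorophenyl group and C8, and it is the carbon with the stereo mark in the reactant. C8 is one end of a carbon-carbon triple bond, and C3, at the other end of that triple bond, carries one hydrogen. The fluorine stands on the aryl ring, and the ring and the methyl group are drawn unchanged on both sides. Which bonds change? One bond forms and one breaks. C3-S9 forms, joining the terminal alkyne carbon to sulfur. C6-O4 breaks, and O4 parts from the carbon that bears the aryl ring. And the remaining bonds among the reacting atoms? C8-C6 rises to a double bond. O4-S9 rises to a double bond. C3-C8, a triple bond in the reactant, stands as a double bond in the product. The hydrogens on C3 and C6 stay where they are. At the saddle point the reacting atoms C3, C8, C6, O4 and S9 form a ring of five atoms. What is new in the product? S9 now bears C3 and a doubly bonded O4 as well as its methyl group, and it carries the stereo mark, while C3, C8 and C6 stand in a chain of two double bonds. Electronic energies in the gas phase, barriers from the reactant at its lowest located minimum; both levels on geometries from B3LYP-D3(BJ)/def2-SVP. -5.2 kcal/mol: by so much this step's barrier moves from B3LYP-D3(BJ)/def2-SVP, 18.3 kcal/mol, to B3LYP-D3(BJ)/def2-TZVP, 13.1 kcal/mol. Among the 65 steps of its class computed alike the median move is -5.2 kcal/mol; between -6.0 kcal/mol and -4.3 kcal/mol lie eight of ten: this step lies inside that span. For a next step of this class computed alike: add the class's median to the barrier at B3LYP-D3(BJ)/def2-SVP and allow for 0.9 kcal/mol: in eight of ten or more of these steps the sum lay that near the barrier at B3LYP-D3(BJ)/def2-TZVP. For this step too the sum came within the allowance: 13.1 kcal/mol, 0.0 kcal/mol from its barrier at B3LYP-D3(BJ)/def2-TZVP; with nothing added the two barriers lie 5.2 kcal/mol apart; this step is itself among the 65 steps counted.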